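`CC(C)/[CH:3]=[S+:4]/[O-:2].C/[CH:1]=[CH:9]/C>>CC(C)[C@@H:3]1[S:4][O:2][C@@H:9](C)[C@@H:1]1C`

`CC(C)/[CH:3]=[S+:4]/[O-:2].C/[CH:9]=[CH:1]/C=O>>CC(C)[C@H:3]1[S:4][O:2][C@H:9](C)[C@H:1]1C=O`

As drawn, from left to right, either reaction is a 1,3-dipolar cycloaddition of a sulfine (a thiocarbonyl oxide) to an alkene.

Same in the methyl member and the formyl member: the sulfine. C3 carries one hydrogen and an isopropyl group and is double-bonded to S4. S4 carries the formal plus charge and is bonded to O2, which carries the formal minus charge. The dipole's three atoms therefore run C3, S4, O2, with sulfur in the middle. The alkene partner has its double bond between C1 and C9, and C9 carries a methyl group in both members.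

The bond changes are shared too. C3-C1 forms and O2-C9 forms. C3-S4 drops to a single bond, and C1-C9 drops to a single bond. Nothing breaks as drawn.

The one group that changes sits on C1: a methyl group in the methyl member, a formyl group in the formyl member, with its carbonyl carbon bonded directly to C1. Either way, the group stands on an atom of the new C3-C1 bond.

Each product is a saturated five-membered ring running C3, S4, O2, C9, C1, with both formal charges gone. The isopropyl group on C3, the methyl group on C9 and the varied group on C1 remain as ring substituents.

Two barriers that lie 1.0 kcal/mol or less apart count as too close to call; both members' barriers are counted from the separated molecules; one set of geometries, from the gas phase, serves both media; every barrier below is an electronic energy at B3LYP-D3(BJ)/def2-SVP.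

The barriers in the gas phase are 8.7 kcal/mol for the methyl member and 3.3 kcal/mol for the formyl member, a gap of 5.4 kcal/mol with the formyl member as the lower.

The methyl member comes to a barrier of 9.7 kcal/mol in a conductor-like polarizable continuum model of toluene, the formyl member to one of 5.2 kcal/mol, a gap of 4.5 kcal/mol with the formyl member as the lower.

With the change of medium the methyl member's barrier moves by +1.0 kcal/mol and the formyl member's by +1.9 kcal/mol; taken as the formyl member's barrier less the methyl member's, the gap is -5.4 kcal/mol in the gas phase and -4.5 kcal/mol in the conductor-like model of toluene, a move of 0.9 kcal/mol.

With 436 pairs of 356 reactions of this class counted, a single barrier moves by a median of 1.2 kcal/mol, the gap of a pair by a median of 0.3 kcal/mol, signs left aside; eight of ten gaps keep within 0.6 kcal/mol; 297 of the pairs have a gap that is called in the gas phase: in the conductor-like model of toluene the order is kept in 272 of these, turned round in none and too close to call in 25; the count holds this pair too.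

Should a further pair of this class come up, the gap in the conductor-like model of toluene is usually found within 0.6 kcal/mol of the gap in the gas phase; the barriers themselves move at least twice as far: 1.2 kcal/mol in the median against 0.3 kcal/mol; none of these numbers says how accurate the continuum model is.

Here the gap moves by 0.9 kcal/mol and so lies beyond the 0.6 kcal/mol that eight of ten keep; the formyl member has the lower barrier in the gas phase and in the conductor-like model of toluene alike: the order holds.

How often such an estimate holds was counted on some computed cases of the class; for further cases it may hold less often.

The def2-SVP basis is too small for the bonds of oxidised sulfur. Outside that comparison, on the same geometries, the more reliable ωB97M-V/def2-TZVP gives gas-phase barriers of 19.7 kcal/mol for the methyl member and 15.2 kcal/mol for the formyl member.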